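At the reactant end of the path stands `C/[C:6](O[CH:7](C)C)=[CH:5]\[NH2:9]`, with every bond still as drawn. C6 carries a methyl group and the ether oxygen, and it is joined by a double bond to C5, which bears the amino nitrogen N9. The ether oxygen links C6 to C7, the carbon of the isopropyl group that holds H7. One of the hydrogens on N9 is H9. The products are `[H]/[N:9]=[CH:5]/[C:6]1(C)O[C:7]1(C)C` and `[H][H]`. Reading one side against the other gives the list of changes. C7-H7 breaks and N9-H9 breaks. The two freed hydrogens join, and H7-H9 forms. C7-C6 forms as well, and as C6 and C7 are both bonded to the same oxygen, a ring of three atoms closes in the product. In the drawn structures C6-C5 drops to a single bond and N9-C5 rises to a double bond, which turns the amino end into an imine. At the transition state the reacting atoms H7, C7, C6, C5, N9 and H9 form a ring of six atoms.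

Several things are open. Where do the atoms stand at the start of the stretch in which the bonds change, and what is the energy there? How high is the top of the path, and where in that stretch does it lie? Do the closing of the small ring and the release of H9 from nitrogen go together or one after the other? And how complete are the four changes at the end of the stretch?

Two conventions are needed for the answers: unless something else is named, an energy here is an electronic energy at B3LYP-D3(BJ)/def2-SVP in the gas phase, and a barrier is counted from the minimum at the reactant end of the path, and bond orders are Wiberg bond orders in the IAO basis and charges are IAO charges.

The four bonds to look at are the two to hydrogen that are given up, the contact between the two hydrogens, and the distance between the two carbons on the oxygen. In the calculation, at 1% of the stretch of the path in which the bonds change the electronic energy at B3LYP-D3(BJ)/def2-SVP in the gas phase is 58.2 kcal/mol above the minimum at the reactant end of the path, with H7-H9 at 1.67 Å (bond order 0.02), C7-C6 at 1.94 Å (0.10), C7-H7 at 1.12 Å (0.88), N9-H9 at 1.03 Å (0.89).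

The next thing to look at is the saddle point. The computed path has a 91.6 kcal/mol barrier in electronic energy above the minimum at the reactant end of the path at B3LYP-D3(BJ)/def2-SVP in the gas phase. A single-point energy on the same geometries yields a 94.5 kcal/mol barrier in electronic energy above the minimum at the reactant end of the path at ωB97M-V/def2-TZVP//B3LYP-D3(BJ)/def2-SVP in the gas phase. As for its place, the transition state comes at 38% of the stretch of the path in which the bonds change.

The question of sequence concerns the carbon-carbon bond of the new ring and the bond from nitrogen to its departing hydrogen. Here along the path C7-C6 and N9-H9 change together.

What remains is the far end, where the hydrogen molecule and the three-membered ring are to be inspected through the same four distances: at 100% of the stretch of the path in which the bonds change the electronic energy at B3LYP-D3(BJ)/def2-SVP in the gas phase is 54.6 kcal/mol above the minimum at the reactant end of the path, with H7-H9 at 0.77 Å (bond order 0.92), C7-C6 at 1.60 Å (0.86), C7-H7 at 2.23 Å (0.01), N9-H9 at 1.90 Å (0.06).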